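The bonds to be made in `CC(=O)c1ccc([C:5](=[O:7])[CH:10]=[C:3]=[O:1])cc1.CO[C:9]#[CH:6]>>CO[c:9]1[c:3](=[O:1])[cH:10][c:5](-c2ccc(C(C)=O)cc2)[o:7][cH:6]1` are O7-C6 and C3-C9. As drawn, from left to right, this step is a [4+2] cycloaddition of an alpha-oxoketene with an alkyne to a 4H-pyran-4-one. The alpha-oxoketene `CC(=O)c1ccc([C:5](=[O:7])[CH:10]=[C:3]=[O:1])cc1` supplies a chain of four atoms: O7, C5, C10 and C3. O7 is the oxygen of a ketone and is doubly bonded to C5, and C5 also bears a phenyl ring with an acetyl group para to it. C10 carries one hydrogen and links C5 to C3, the central carbon of the ketene unit, which bears O1. The alkyne `[CH:6]#[C:9]OC` supplies two atoms, C9 and C6. C9 bears a methoxy group, and C6, the terminal carbon, bears one hydrogen. The new bond O7-C6 joins the ketone oxygen to the terminal alkyne carbon, and the new bond C3-C9 joins the ketene carbon to the alkyne carbon with the methoxy group. Within the chain, O7-C5 drops to a single bond, C10-C3 drops to a single bond, and C5-C10 rises to a double bond. C6-C9 is a triple bond in the alkyne and a double bond in the product. The product `CO[c:9]1[cH:6][o:7][c:5](-c2ccc(C(C)=O)cc2)[cH:10][c:3]1=[O:1]` has a six-membered ring made up of O7, C5, C10, C3, C9 and C6. All barriers rest on electronic energies from B3LYP-D3(BJ)/def2-SVP; every barrier is taken from the separated molecules; the geometries are those optimised in the gas phase, and a solvent model enters by single-point energies on them. This step has a barrier of 17.1 kcal/mol in the gas phase and one of 18.6 kcal/mol in a conductor-like polarizable continuum model of toluene, and the shift is +1.5 kcal/mol. With 277 steps of this class counted, the same change of medium shifts the barrier by +1.4 kcal/mol in the median, and by +0.8 kcal/mol to +1.8 kcal/mol in eight of ten; this step, itself counted, lies within that span. If a further step of this class is in question, the class's rule gives that step's barrier in the conductor-like model of toluene as the one in the gas phase plus 1.4 kcal/mol, the margin being 0.6 kcal/mol, the span's greatest distance from the median; what the margin covers is the shift's spread among the counted steps, not a model's error. This step's barrier by the rule is 17.1 kcal/mol plus 1.4 kcal/mol, which is 18.5 kcal/mol; computed in the conductor-like model of toluene, the barrier is 18.6 kcal/mol, a distance of 0.1 kcal/mol, inside the margin; had nothing been added, 1.5 kcal/mol would lie between the two. With the geometries unchanged, a better level, ωB97M-V/def2-TZVP, gives this step a gas-phase barrier of 25.2 kcal/mol.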